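Look at `COC[C:6]#[N+:7][CH-:4][CH:9]=[C:1](C)[CH3:3]>>COC/[CH:6]=[N:7]/[CH:4]=[CH:9]\[C:1](C)=[CH2:3]` and begin with the groups at the reacting atoms, as you can read them off the drawing. C6 carries a methoxymethyl group. C3 is a methyl carbon on C1, and C1 carries a second methyl group. The step drawn here, read from left to right, is a [1,6] shift of hydrogen from a methyl group, cis to the dipole on the far carbon of the vinyl group, to the nitrile carbon of a C-vinyl nitrile ylide, giving a 2-azatriene.

What is the molecule on the left? You have an open chain with formal charges, plus on N7 and minus on C4, a triple bond between C6 and N7, and a double bond between C9 and C1. And the molecule on the right? It is an uncharged open chain with three double bonds: C6 to N7, C4 to C9 and C1 to C3. Which bonds to hydrogen change? H3-C6 forms as a new bond, and H3-C3 breaks. Now count the hydrogens at those two carbons: C6 has none on the left and one on the right, while C3 has three on the left and two on the right, which makes it a methylene end. What happens along the chain between them? C3-C1 rises to a double bond and C1-C9 drops to a single bond. C9-C4 rises to a double bond as well, and you will see that the triple bond at C6 is drawn as a double bond on the right.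

A single level serves throughout, B3LYP-D3(BJ)/def2-SVP in the gas phase, for geometries and harmonic frequencies too; throughout this class one molecule becomes another; both reaction energies are taken between the reactant and the product, each at its lowest located minimum, the reactant side's energy being taken off the product side's; free energies are for ideal gases at 298.15 K, each species at 1 atm; the entropy term of a correction is minus that temperature times the change of entropy, so a loss of entropy gives it a plus sign. A correction of +1.8 kcal/mol leads from this step's reaction energy of -20.5 kcal/mol in electronic energy to -18.7 kcal/mol in free energy. +1.1 kcal/mol is the entropy term by itself: with the count of molecules unchanged, translation carries over and rotation nearly so; the rest of the correction, +0.7 kcal/mol, is zero-point energy and thermal enthalpy. Leaving the class aside and counting all 17,607 computed steps in which one molecule becomes another, none larger than 26 non-hydrogen atoms, the middle one of the corrections is +0.1 kcal/mol; four in five stay between -1.6 kcal/mol and +3.1 kcal/mol; without a class to go by, the rule by the count of molecules gives the estimate: the electronic reaction energy itself, with a margin of 3.0 kcal/mol. Counting this class alone, 166 steps give a median correction of +2.2 kcal/mol, four in five between +1.3 kcal/mol and +3.2 kcal/mol; this step's own correction lies inside that range. The class's own rule puts the reaction energy in free energy of a further step of the class at its electronic reaction energy plus 2.2 kcal/mol, margin 1.0 kcal/mol, that range's farthest reach from its median, which covers at least four in five of the counted steps; what the margin covers is the correction's spread, not the error of a reaction energy. Here the rule by the count of molecules leaves -20.5 kcal/mol as it stands, and the calculation gives -18.7 kcal/mol: a gap of 1.8 kcal/mol, inside that rule's margin of 3.0 kcal/mol. Worked with the class's median, -20.5 kcal/mol plus 2.2 kcal/mol comes to -18.3 kcal/mol, which lies 0.4 kcal/mol from the computed -18.7 kcal/mol, inside the class's margin of 1.0 kcal/mol; on this step the class's rule is the closer of the two.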